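`[CH:8]#[N+:7][CH2-:5].C1CO[CH:9]=[CH:1]C1>>C1CO[C@@H:9]2[CH:8]=[N:7][CH2:5][C@@H:1]2C1`

`C[C:8]#[N+:7][CH2-:5].C1CO[CH:9]=[CH:1]C1>>C[C:8]1=[N:7][CH2:5][C@@H:1]2CCCO[C@H:9]12`

Read from left to right, both reactions drawn here are of one class: each is a 1,3-dipolar cycloaddition of a nitrile ylide to an alkene.

The alkene partner is the same in both reactions: a six-membered ring of five carbons and one oxygen, with its double bond between C9 and C1 and the ring oxygen attached to C9. The other partner, the nitrile ylide, is a three-atom chain of C8, N7 and C5, with a carbon-nitrogen triple bond from C8 to N7 and a methylene end at C5. N7 carries the formal plus charge and C5 the formal minus. In the hydrogen member and the methyl member alike, the two ends of the ylide join the two alkene carbons: C8-C9 forms and C5-C1 forms, two new bonds, and no bond breaks. C9-C1 drops to a single bond, and the carbon-nitrogen triple bond becomes a double bond. The one change sits on C8: the hydrogen member has a hydrogen there, the methyl member a methyl group. That group stands directly on an atom that gains a bond. Each product is a cyclic imine with no formal charges: a five-membered ring of C9, C8, N7, C5 and C1, fused along C9-C1 to the six-membered oxygen ring. C5 ends up as a methylene between N7 and C1.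

Both members' barriers are counted from the separated molecules; all barriers here come from one level, B3LYP-D3(BJ)/def2-SVP, in the gas phase; no lower barrier is named where the two lie within 1.0 kcal/mol; both kinds of energy are computed on one set of geometries, optimised at B3LYP-D3(BJ)/def2-SVP, with the harmonic frequencies from there; 298.15 K and 1 atm, ideal gas, are the conditions of the free energies; at the saddle point the two molecules move as one: of two molecules' translation and rotation only one molecule's is left, and the free energy counts that loss where the electronic energy does not.

The hydrogen member's barrier stands at 10.6 kcal/mol and the methyl member's at 8.7 kcal/mol in electronic energy, a gap of 1.9 kcal/mol with the methyl member as the lower.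

In free energy the barrier is 23.4 kcal/mol for the hydrogen member and 21.4 kcal/mol for the methyl member; the gap is 2.0 kcal/mol, and the lower barrier is the methyl member's.

The barriers move by +12.8 kcal/mol for the hydrogen member and by +12.7 kcal/mol for the methyl member between electronic energy and free energy; with its sign, as the methyl member's barrier less the hydrogen member's, the gap reads -1.9 kcal/mol and then -2.0 kcal/mol: a move of 0.1 kcal/mol.

For the 128 pairs counted in this class, which 130 reactions make up, by size, the median move is 13.2 kcal/mol for a barrier and 0.3 kcal/mol for a gap, and eight gaps of ten move by 0.7 kcal/mol or less; of the 94 pairs with a called gap in electronic energy the order is the same in free energy for 92, the other way round for none and too close to call for 2; the class's count takes in this pair too.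

As for a further pair of this class, the gap in free energy is usually found within 0.7 kcal/mol of the gap in electronic energy; the barriers themselves move at least twice as far: 13.2 kcal/mol in the median against 0.3 kcal/mol; the 0.7 kcal/mol comes from the spread of the gaps' moves and says nothing of the error of the harmonic treatment.

For this pair the gap's move is 0.1 kcal/mol: within the 0.7 kcal/mol that covers eight cases of ten; the pair's order holds: the methyl member has the lower barrier in electronic energy and in free energy.

How often such an estimate holds was counted on some computed cases of the class; for further cases it may hold less often.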